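How far along its path does the saddle point of this step lie, and where does that place the step among others of its class?

At the reactant end of the path, before any bond has started to change, the molecule is the dihydropyrrole `CN1[CH2:8][C:9](c2ccc(F)cc2)=[C:4](C)[CH2:3]1`. The step as drawn is `CN1[CH2:8][C:9](c2ccc(F)cc2)=[C:4](C)[CH2:3]1>>Cn1[cH:8][c:9](-c2ccc(F)cc2)[c:4](C)[cH:3]1.[H][H]`. As drawn, from left to right, this step is a loss of dihydrogen from a five-membered ring (a 1,4-elimination across the ring).

The reactant ring has five members: the nitrogen, C8, C9, C4 and C3. The nitrogen carries a methyl group and is bonded to C8 and to C3, the two methylene carbons of the ring. C8 holds H8 and one other hydrogen. C3 holds H3 and one other hydrogen. The remaining two ring atoms, C9 and C4, are joined by the one carbon-carbon double bond of the ring. C9 stands next to C8 and bears a para-fluorophenyl group. C4 stands next to C3 and bears a methyl group. Each carbon that gives up a hydrogen therefore has the nitrogen on one side and a substituted alkene carbon on the other, and the two alkene carbons differ in what they carry: an aryl ring on C9, a methyl group on C4.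

The right-hand side of the reaction holds two molecules. One is the pyrrole `C[c:4]1[cH:3]n(C)[cH:8][c:9]1-c1ccc(F)cc1`, whose ring contains the same five atoms in the same order. The nitrogen keeps its methyl group, C9 keeps the para-fluorophenyl group, C4 keeps its methyl group, and C8 and C3 each keep one hydrogen. The other is dihydrogen, `[H][H]`.

Reading the two sides against each other gives the account of the step. One bond forms: H8-H3, between the two hydrogens that leave the ring. Two bonds break: H8-C8 and C3-H3. Inside the ring, C8-C9 rises to a double bond, C4-C3 rises to a double bond, and C9-C4 drops to a single bond. The bonds from the nitrogen to its three carbons appear in neither list of changes, and the same goes for the bonds to the para-fluorophenyl group and to the two methyl groups.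

Energies are electronic, at B3LYP-D3(BJ)/def2-SVP in the gas phase, counted from the minimum at the reactant end of the path; how far a bond has come means the share made of its change in Wiberg bond order between the path's two ends. 45.8 kcal/mol up to the saddle point, +4.6 kcal/mol from end to end of the path. At the saddle point H8-H3 measures 1.11 Å (bond order 0.40), H8-C8 measures 1.50 Å (bond order 0.48) and C3-H3 measures 1.52 Å (bond order 0.47). 45%: so far, on the mean, the three forming and breaking bonds have come at the saddle point; over 128 steps of the class, computed alike, the median is 47%, and the middle eight tenths run from 45% to 55%: this step lies at the lower edge of that span, within a point of its end. Halved at the median of their reaction energies, +10.1 kcal/mol, these steps show a median of 45% at the saddle points of the less uphill half and of 48% in the other half: in this class the bonds have come less far at the saddle points of the less uphill steps; this step is of the less uphill half. Its class beside two others computed alike, in the order of their median reaction energies; each gives that median and the median of how far the bonds have come at the saddle points: 57 steps of the kind a 1,3-dipolar cycloaddition of an azomethine imine to an alkyne: -58.7 kcal/mol, 24%; 68 steps of the kind a [2+2] cycloaddition of two ketenes to a cyclobutane-1,3-dione: -27.8 kcal/mol, 39%; this step's own class, 128 steps: +10.1 kcal/mol, 47%. Eight of ten or more of the steps of this step's class keep within 8 points of its median; allow for as much on a next step of the class; less far the less uphill that next step is.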